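`[H]/[N:7]=[C:6](/C)C(C)C.[NH2:8][NH2:1]`

Four bonds carry this step as drawn: C6-H1 forms and N7-H8 forms, while N1-H1 breaks and N8-H8 breaks. The imine `[H]/[N:7]=[C:6](/C)C(C)C` takes up two hydrogen atoms, H1 at its carbon C6 and H8 at its nitrogen N7. Both come from hydrazine, `[NH2:8][NH2:1]`, one from each of its nitrogen atoms. Within the same step C6-N7 drops to a single bond, and N1-N8 rises to a double bond. The products are the amine `CC(C)C(C)N` and the diazene `[H]/N=N/[H]`. With its labels the whole change reads `[H]/[N:7]=[C:6](/C)C(C)C.[NH2:8][NH2:1]>>CC(C)[CH:6](C)[NH2:7].[H]/[N:8]=[N:1]/[H]`.

At the saddle point the reacting atoms C6, N7, H8, N8, N1 and H1 form a ring of six atoms. This structure, and the minima on both sides of it, were optimised at B3LYP-D3(BJ)/def2-SVP in the gas phase. Every other level discussed below is a single point on those geometries.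

Two questions are open for a case of this kind. How high does the saddle point stand above the two separate molecules? And what number does each level attach to that height, and to the balance between the two sides? One convention comes ahead of the energies: unless something else is named, an energy here is an electronic energy at B3LYP-D3(BJ)/def2-SVP in the gas phase, and a barrier is counted from the separated molecules.

At the geometry's own level the double hydrogen transfer has a 23.9 kcal/mol barrier in electronic energy above the separated molecules at B3LYP-D3(BJ)/def2-SVP in the gas phase. For the balance between imine plus hydrazine and amine plus diazene, the calculation finds a reaction energy in electronic energy between the separate, relaxed molecules of the two sides at B3LYP-D3(BJ)/def2-SVP in the gas phase that comes to 4.8 kcal/mol.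

The next level by name keeps the basis set and leaves out the dispersion term. The computed result is a 29.7 kcal/mol barrier in electronic energy above the separated molecules at B3LYP/def2-SVP//B3LYP-D3(BJ)/def2-SVP in the gas phase. As for the shift, set against B3LYP-D3(BJ)/def2-SVP, B3LYP/def2-SVP//B3LYP-D3(BJ)/def2-SVP raises the barrier, counted from the separated molecules, by 5.8 kcal/mol, both in electronic energy in the gas phase. The two sides are separated here by a reaction energy in electronic energy between the separate, relaxed molecules of the two sides at B3LYP/def2-SVP//B3LYP-D3(BJ)/def2-SVP in the gas phase that comes to 5.6 kcal/mol.

The third level differs from the geometry's own in both parts of its name. It assigns the step a 37.6 kcal/mol barrier in electronic energy above the separated molecules at M06-2X/def2-TZVP//B3LYP-D3(BJ)/def2-SVP in the gas phase, and it yields a reaction energy in electronic energy between the separate, relaxed molecules of the two sides at M06-2X/def2-TZVP//B3LYP-D3(BJ)/def2-SVP in the gas phase that comes to 6.2 kcal/mol. What is shown is limited to these three levels and this one saddle point, and for the third of them set against B3LYP-D3(BJ)/def2-SVP, M06-2X/def2-TZVP//B3LYP-D3(BJ)/def2-SVP raises the barrier, counted from the separated molecules, by 13.7 kcal/mol, both in electronic energy in the gas phase.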